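`C1CC([C@@H:6]2[CH:7]=[CH:3][CH2:1]2)C1>>C1CC(/[CH:6]=[CH:7]/[CH:3]=[CH2:1])C1`

`CC(C)(C)O[C@H:6]1[CH:7]=[CH:3][CH2:1]1>>CC(C)(C)O/[CH:6]=[CH:7]/[CH:3]=[CH2:1]`

The two reactions shown share their class: either one, taken from left to right as drawn, is an electrocyclic ring opening of a cyclobutene.

Same in both the cyclobutyl member and the tert-butoxy member: the four carbons C6, C7, C3 and C1, and every bond change among them. Left-hand side, each member: these four carbons close a four-membered ring, with one double bond, between C7 and C3. Right-hand side, each member: an open chain of the same four carbons, running from C6 to a methylene end at C1. C6-C1 breaks, so the ring is gone. C6-C7 rises to a double bond, C3-C1 rises to a double bond, and C7-C3 drops to a single bond. The one changed group stands on C6: in the cyclobutyl member a cyclobutyl ring joined through one of its carbons, in the tert-butoxy member a tert-butoxy group joined through its oxygen. On both sides it sits directly on C6, an atom whose bonds change.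

In the solvent model no structure is relaxed again: reactants and products stand as optimised in the gas phase; the four reaction energies are electronic energies, computed at B3LYP-D3(BJ)/def2-SVP; reaction energies are ranked with their signs, the more negative being the lower, and not ranked at 1.0 kcal/mol or less apart; both reaction energies are defined alike: the difference between the reactant and the product, each at its lowest located minimum, with the left-hand side subtracted.

For the reaction energy in the gas phase the calculation returns -13.8 kcal/mol for the cyclobutyl member and -17.0 kcal/mol for the tert-butoxy member; the difference comes to 3.2 kcal/mol, and the lower value belongs to the tert-butoxy member.

In a conductor-like polarizable continuum model of acetonitrile, -14.8 kcal/mol is computed as the reaction energy of the cyclobutyl member, -18.2 kcal/mol as that of the tert-butoxy member: a difference of 3.4 kcal/mol, and the tert-butoxy member lies lower.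

The difference, the tert-butoxy member's reaction energy less the cyclobutyl member's, is itself a reaction energy: that of a formal exchange, the tert-butoxy member's reaction run forwards and the cyclobutyl member's run backwards.

Between the gas phase and the conductor-like model of acetonitrile the shifts in reaction energy are -1.0 kcal/mol for the cyclobutyl member, -1.2 kcal/mol for the tert-butoxy member; the difference between the two changes by 0.2 kcal/mol, from -3.2 kcal/mol to -3.4 kcal/mol.

The count for this class covers 177 pairs built from 120 reactions: a reaction energy shifts by 0.6 kcal/mol in the median, a difference by 0.3 kcal/mol (sizes only); eight in ten differences change by 0.7 kcal/mol at most; a lower member can be named in the gas phase in 114 pairs: in the conductor-like model of acetonitrile the same member is lower in 107, the other in none, and the call is too close in 7; this pair is one of the pairs counted for the class.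

In the case of one more pair from this class, estimate the difference in the conductor-like model of acetonitrile by the one in the gas phase; eight times out of ten the two lie within 0.7 kcal/mol; in 107 of the 114 ranked pairs the lower member stays the same; for a single reaction energy the median shift is 0.6 kcal/mol: at least twice a difference's 0.3 kcal/mol; the 0.7 kcal/mol reflects how the differences scatter, not how accurate the continuum model is.

Carried over unchanged, this pair's difference would be off by 0.2 kcal/mol, within the 0.7 kcal/mol allowed; the tert-butoxy member stays the lower member, in the gas phase and in the conductor-like model of acetonitrile.

How often such an estimate holds was counted on some computed cases of the class; for further cases it may hold less often.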